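`CCC(=O)[C@H:5](C)[c:3]1[n:8][o:4][c:2](=O)[o:7]1`

I start with the drawing. The ring has five atoms: C3, N8, O4, C2 and O7. C2 sits between O4 and O7 and also carries a carbonyl oxygen outside the ring, so it has three oxygens on it. C3 sits between N8 and O7. N8 is bonded to O4, so the ring holds a nitrogen-oxygen bond. Outside the ring, C3 carries C5. C5 bears a hydrogen, a methyl group and a ketone group with an ethyl group on its far side.

Now the step as drawn: `CCC(=O)[C@H:5](C)[c:3]1[n:8][o:4][c:2](=O)[o:7]1>>CCC(=O)[C@H:5](C)[N:8]=[C:3]=[O:7].O=[C:2]=[O:4]`

As drawn, from left to right, this step is a loss of carbon dioxide from a dioxazolone to an isocyanate (the Lossen type).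

I count the changes. C2-O7 breaks. N8-O4 breaks. C5-C3 breaks. C5-N8 forms. The methyl group and the ketone group are drawn alike on both sides, so I set them aside. On the right, N8 is doubly bonded to C3, and C3 is doubly bonded to O7. C2 is doubly bonded to O4 and to its carbonyl oxygen, and that unit is a separate molecule. C5 now sits on N8.

I fix my terms for the numbers. The bond orders are of Wiberg's kind, in the IAO basis. The level is B3LYP-D3(BJ)/def2-SVP in the gas phase and the energies are given in electronic energy, unless something else is named; a barrier is counted from the minimum at the reactant end of the path.

I look at C2-O7 and N8-O4, two of the ring bonds, and at C5-N8 and C5-C3 beside them. In the calculation, at 25% of the stretch of the path in which the bonds change the electronic energy at B3LYP-D3(BJ)/def2-SVP in the gas phase is 32.2 kcal/mol above the minimum at the reactant end of the path, with C5-N8 at 2.31 Å (bond order 0.05), C5-C3 at 1.54 Å (0.90), N8-O4 at 1.74 Å (0.62), C2-O7 at 1.97 Å (0.36).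

Where does the transition state lie? The transition state lies at 37% of the stretch of the path in which the bonds change.

How high is it? The calculation gives a barrier in electronic energy above the minimum at the reactant end of the path at B3LYP-D3(BJ)/def2-SVP in the gas phase that comes to 36.5 kcal/mol. Beside it stands a barrier in electronic energy above the minimum at the reactant end of the path at ωB97M-V/def2-TZVP//B3LYP-D3(BJ)/def2-SVP in the gas phase that comes to 40.9 kcal/mol.

How far have the bonds come at the transition state? Judged by how far the bond changes have come at the transition state, 44% on average (under 40% early, over 60% late), the transition state is central; the per cent of the stretch says where it lies on the way, which is another measure.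

Do the four bonds change together or one after the other? Along the path C5-N8 lags behind C2-O7, and along the path C5-C3 lags behind C2-O7. For N8-O4, along the path C5-N8 lags behind N8-O4, and along the path N8-O4 changes before C5-C3. The path runs in one stage.

Next I turn to C5-N8 and C5-C3, the two bonds at C5. The calculation finds that at 50% of the stretch of the path in which the bonds change the electronic energy at B3LYP-D3(BJ)/def2-SVP in the gas phase is 32.8 kcal/mol above the minimum at the reactant end of the path, with C5-N8 at 2.11 Å (bond order 0.27), C5-C3 at 1.63 Å (0.67), N8-O4 at 2.12 Å (0.14), C2-O7 at 2.33 Å (0.08).

At 50% of that stretch the path is not yet at its end: the energy there lies 77.5 kcal/mol above the minimum at the product end of the path. The step as a whole has a -44.7 kcal/mol reaction energy in electronic energy between the minima at the two ends of the path at B3LYP-D3(BJ)/def2-SVP in the gas phase.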